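`COc1cccc(/[N:2]=[CH:4]/[CH:3]=[C:5](C)[CH3:8])c1>>COc1cccc([NH:2]/[CH:4]=[CH:3]\[C:5](C)=[CH2:8])c1`

`C[C:5]([CH3:8])=[CH:3]/[CH:4]=[N:2]/C1CC1>>C[C:5](=[CH2:8])/[CH:3]=[CH:4]\[NH:2]C1CC1`

Each of the two reactions drawn here, read from left to right, is a [1,5] sigmatropic shift of hydrogen from a methyl group, cis to the imine carbon and facing the lone pair of nitrogen, to the nitrogen of a 1-azadiene, giving a dienamine.

What stays the same in the 3-methoxyphenyl member and the cyclopropyl member is the reacting chain of atoms: N2, C4, C3, C5 and C8, with H8 on C8. In each reactant N2 is doubly bonded to C4, C4 is singly bonded to C3, and C3 is doubly bonded to C5. C5 carries two methyl groups; C8 is the carbon of one of them, and the other takes no part in the bond changes as drawn. In both reactions H8-C8 breaks and H8-N2 forms. Along the chain, C4-N2 drops to a single bond, C3-C4 rises to a double bond, C5-C3 drops to a single bond and C8-C5 rises to a double bond. The one group that differs stands directly on N2, an atom that gains a bond to hydrogen. The 3-methoxyphenyl member has there a benzene ring, joined through a ring carbon, with its methoxy group meta to that carbon. The cyclopropyl member has there a cyclopropyl ring, joined through one ring carbon. Each product is a dienamine: N2 carries the former H8 and the varied group, and C8 is a terminal methylene.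

Gaps of 1.0 kcal/mol or less are left uncalled; electronic energy and the level B3LYP-D3(BJ)/def2-SVP apply to every barrier here; one set of geometries, from the gas phase, serves both media; the two barriers have the same kind of zero: the reactant at its lowest located minimum.

The barriers in the gas phase are 24.9 kcal/mol for the 3-methoxyphenyl member and 28.6 kcal/mol for the cyclopropyl member: the 3-methoxyphenyl member has the lower barrier, by 3.7 kcal/mol.

In a conductor-like polarizable continuum model of acetonitrile the barrier is 25.5 kcal/mol for the 3-methoxyphenyl member and 30.0 kcal/mol for the cyclopropyl member, a gap of 4.5 kcal/mol with the 3-methoxyphenyl member as the lower.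

Between the gas phase and the conductor-like model of acetonitrile the two barriers move by +0.6 kcal/mol (the 3-methoxyphenyl member) and +1.4 kcal/mol (the cyclopropyl member); the gap between the two, counted as the cyclopropyl member's barrier less the 3-methoxyphenyl member's, changes from +3.7 kcal/mol to +4.5 kcal/mol, by 0.8 kcal/mol.

For the 163 pairs counted in this class, which 135 reactions make up, the same change of medium moves a barrier by 0.5 kcal/mol in the median and a pair's gap by 0.4 kcal/mol, sizes without sign; eight of ten gaps move by 1.0 kcal/mol or less; 91 of the pairs have a gap that is called in the gas phase: in the conductor-like model of acetonitrile the order is kept in 85 of these, turned round in none and too close to call in 6; the class's count takes in this pair too.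

When a further pair of the class is taken up, carry the gap over from the gas phase to the conductor-like model of acetonitrile unchanged and allow 1.0 kcal/mol, which covers eight cases of ten; a barrier by itself moves by 0.5 kcal/mol in the median, more than a gap (0.4 kcal/mol) but less than twice as far; these numbers leave aside how near the continuum model comes to the truth.

This pair's own move of the gap, 0.8 kcal/mol, lies within the 1.0 kcal/mol that covers eight cases of ten; and the order stands: the lower barrier is the 3-methoxyphenyl member's in the gas phase and in the conductor-like model of acetonitrile.

How often such an estimate holds was counted on some computed cases of the class; for further cases it may hold less often.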